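Student: How high is the barrier when the trifluoromethyl radical adds to this ring, and how long is the new bond at the transition state?

Tutor: Let us begin with what the forecaster could see, and what not. It had the structures, the bond that forms, the level, the medium and the question; it had no number of the calculation. Here is the reaction: `c1(/C(C)=N/N=C2\SCC(=O)N2C[c:7]2[cH:6][c:3](ccc2)[N+](=O)[O-])ncccc1.[C:4](F)(F)F>>n1ccccc1/C(=N/N=C1/N(C(=O)CS1)C[C:7]1[C@@H:6]([C:3](C=CC=1)[N+](=O)[O-])[C:4](F)(F)F)C`. The step is an addition of a small carbon radical to a carbon of a six-membered aromatic ring.

Read the drawing slowly. The attacked ring of the substrate carries a nitro group on C3 and a methylene link on C7, and C6 stands between them with its hydrogen. C4 is the radical carbon with its three fluorines. C6-C4 is the one bond that forms, and nothing breaks. The rest of the substrate, with its five-membered sulfur ring and its pyridine ring, stays as drawn on both sides.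

Now the forecast. The forecaster pictured the trifluoromethyl radical as very reactive and strongly electrophilic. It reasoned that the new carbon-carbon bond should outweigh what the ring gives up. It expected an early transition state. The forecaster thought the nitro group would take away the favourable charge transfer from ring to radical, and it expected this to push the barrier up somewhat against plain benzene. The forecaster argued that dispersion attraction between the radical and the large substrate should pull the energy back down. It reasoned that a barrier counted as electronic energy would carry no entropy penalty. It expected the forming bond to be long at an early transition state.

Now to the calculation. For everything below, energies are gas-phase electronic energy, counted from the separated molecules. Behind both energies and geometries stands a neural network potential, OrbMol v2.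

The computation finds a 2.6 kcal/mol barrier. The blind guess of 5.0 kcal/mol for the barrier came out 2.4 kcal/mol too high. For the step as a whole there is a reaction energy that comes to -22.8 kcal/mol between the separate, relaxed molecules of the two sides. A single initial conformer stands behind the barrier.

Next, the geometry. C3-C6 and C7-C6 are the two ring bonds at the attacked carbon, and both are single bonds in the drawn product. The computed structures have C3-C6 at 1.38 Å at the start of the path, C3-C6 measuring 1.41 Å at the transition state and C3-C6 measuring 1.49 Å at the product end of the path. The other ring bond shows C7-C6 of length 1.39 Å at the path's reactant end, C7-C6 measuring 1.42 Å at the transition state and C7-C6 measuring 1.51 Å at the product end of the path. The new bond has C6-C4 measuring 1.55 Å at the product end and C6-C4 measuring 2.21 Å at the saddle. The forecast of 2.30 Å for C6-C4 ended up 0.09 Å too long. The potential aims to copy ωB97M-V in def2-TZVPD. The energy of the separated reactants was raised by four tenths of a kcal/mol, to match DFT on like steps.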